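In `C[C:7]1(C)[CH:1]=[CH:4][C:5](C(F)(F)F)=[CH:9][S:2]1>>C[C:7](C)=[CH:1]/[CH:4]=[C:5](/C(F)(F)F)[CH:9]=[S:2]`, the one bond to be made or broken is S2-C7, which breaks. The step drawn here, read from left to right, is a six-electron ring opening of a 2H-thiopyran, in which the bond from sulfur to the saturated ring carbon breaks, to an open-chain thiocarbonyl compound with a cis middle double bond. The reactant is a six-membered ring of one sulfur and five carbons, running S2, C9, C5, C4, C1, C7 and closed through S2-C7. C7 is the saturated ring carbon: it bears two methyl groups and is bonded to S2 and C1. C1 and C4 each carry one hydrogen and are joined by a double bond. C5 bears the trifluoromethyl group and is joined to C4 by a single bond and to C9 by a double bond. C9 carries one hydrogen and is singly bonded to S2. In the open chain, S2-C9 rises to a double bond, the new thiocarbonyl group, and S2 is now terminal, bonded to C9 alone. C7-C1 rises to a double bond, and C7 becomes a chain end bearing the two methyl groups. C4-C5 rises to a double bond. C1-C4 drops to a single bond, and C5-C9 drops to a single bond. Gas phase, electronic energies, barriers from the reactant at its lowest located minimum; the geometries come from B3LYP-D3(BJ)/def2-SVP. +0.3 kcal/mol: by so much this step's barrier moves from B3LYP/def2-SVP, 23.8 kcal/mol, to B3LYP-D3(BJ)/def2-SVP, 24.1 kcal/mol. In its class the 290 steps computed alike have a median move of +0.1 kcal/mol; eight of ten are found in the span from -0.1 kcal/mol to +0.5 kcal/mol: this step lies inside that span. Little comes from the class's median move, +0.1 kcal/mol, so look to the allowance; take what B3LYP/def2-SVP gives for the barrier of a next step computed alike, add the class's median, and the result estimates the B3LYP-D3(BJ)/def2-SVP barrier within an allowance of 0.4 kcal/mol: for eight of ten or more of the counted steps the allowance was enough. Taken as it is, this step's barrier at B3LYP/def2-SVP misses the one at B3LYP-D3(BJ)/def2-SVP by 0.3 kcal/mol; with the median added it reads 23.9 kcal/mol and misses by 0.2 kcal/mol: within the allowance. This step is one of the 290 steps counted. This step's barrier is better taken from ωB97M-V/def2-TZVP, which on the same geometries gives 32.3 kcal/mol.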